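`C[Si:3](C)(C)[C:4](c1cccc(C#N)c1)=[O:6]`

Read as drawn, the two reactions share everything around the reacting atoms. In each reactant Si3 carries three methyl groups and is bonded to C4, and C4 carries O6 as a carbonyl oxygen and one other group. The 3-cyanophenyl member runs as `C[Si:3](C)(C)[C:4](c1cccc(C#N)c1)=[O:6]>>C[Si:3](C)(C)[O:6][C:4]c1cccc(C#N)c1`, and the ethyl member runs as `CC[C:4](=[O:6])[Si:3](C)(C)C>>CC[C:4][O:6][Si:3](C)(C)C`. In both, Si3-O6 forms, Si3-C4 breaks and C4-O6 drops to a single bond, which leaves C4 with two bonds, one to O6 and one to its substituent. That substituent is the one change, and it stands on C4, an atom that loses a bond. On one side it is a benzene ring attached directly to C4, with a cyano group meta to that attachment; on the other it is an ethyl group. Neither group contains a bond that forms or breaks.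

From the structures one would expect the group on C4 to matter a great deal. The forecaster pictured Si3 bridging C4 and O6 in the transition state. It reasoned that C4 would take on carbanion-like and then carbene-like character during that crossing. The forecaster thought that an ethyl group could neither delocalize the gathering negative charge nor conjugate with the empty orbital of the forming carbene. It argued that a 3-cyanophenyl group would do both, and that the meta cyano group would add a smaller pull through the bonds. The forecaster expected conjugation of the ring with the carbonyl to stabilize the reactant as well, but it judged that gain to be smaller than the gain at the transition state. The forecaster concluded that the 3-cyanophenyl member would have the lower barrier, and that the gap would be clear.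

Energies are given in electronic energy at ωB97M-V/def2-TZVP//B3LYP-D3(BJ)/def2-SVP in the gas phase, unless something else is named, and a barrier is counted from the reactant at its lowest located minimum. The blind forecast that the 3-cyanophenyl member would have the lower barrier holds: the barrier in electronic energy above the reactant at its lowest located minimum at ωB97M-V/def2-TZVP//B3LYP-D3(BJ)/def2-SVP in the gas phase for the 3-cyanophenyl member, 29.5 kcal/mol, is lower than that for the ethyl member, 30.7 kcal/mol. Set side by side in the calculation, the barrier in electronic energy above the reactant at its lowest located minimum at ωB97M-V/def2-TZVP//B3LYP-D3(BJ)/def2-SVP in the gas phase of the ethyl member lies 1.2 kcal/mol above that of the 3-cyanophenyl member. For the size of that gap, the blind forecast of 4.0 kcal/mol for the gap by which the 3-cyanophenyl member would lie below the other, both barriers taken in electronic energy above the reactant at its lowest located minimum at ωB97M-V/def2-TZVP//B3LYP-D3(BJ)/def2-SVP in the gas phase, came out 2.8 kcal/mol too large.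

Each transition state can now be taken in turn. The charges are IAO charges and the bond orders are of Wiberg's kind, in the IAO basis, at B3LYP-D3(BJ)/def2-SVP. The varied group stands on C4. The bond to ask about next is Si3-C4, then Si3-O6, and then the charges on the atoms they join. The two members are about the same in the Si3-O6 distance, the Si3-C4 distance, the charge on Si3 and the charge on O6, all at the transition state. At C4 itself, the charge on C4 at the transition state of the ethyl member, 0.05 e, is more positive than that at the transition state of the 3-cyanophenyl member, 0.02 e. On the place of the saddle point along the path, the transition state is central in both members.

The path ends, in each member, at a carbon with two bonds, drawn as `C[Si](C)(C)O[C]c1cccc(C#N)c1` and `CC[C]O[Si](C)(C)C`. The energy of that end point comes next. The reaction energy in electronic energy between the separate, relaxed molecules of the two sides at ωB97M-V/def2-TZVP//B3LYP-D3(BJ)/def2-SVP in the gas phase for the ethyl member, 24.3 kcal/mol, is higher than that for the 3-cyanophenyl member, 21.7 kcal/mol. Finally, the barrier in electronic energy above the reactant at its lowest located minimum at B3LYP-D3(BJ)/def2-SVP in the gas phase for the ethyl member, 37.8 kcal/mol, is higher than that for the 3-cyanophenyl member, 36.2 kcal/mol.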